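`C/[N:2]=[N+:6](\C)[N-:9]C(=O)C(F)(F)F.COC(=O)[CH:5]=[CH2:4]>>COC(=O)[C@@H:5]1[N:2](C)[N:6](C)[N:9](C(=O)C(F)(F)F)[CH2:4]1`

`CC[N-:9]/[N+:6](C)=[N:2]/C.COC(=O)[CH:5]=[CH2:4]>>CC[N:9]1[N:6](C)[N:2](C)[C@@H:5](C(=O)OC)[CH2:4]1`

The two reactions shown share their class: either one, taken from left to right as drawn, is a 1,3-dipolar cycloaddition of an azimine to an alkene.

In the trifluoroacetyl member and the ethyl member alike, the left-hand side holds the same alkene: C5 carries a methoxycarbonyl group and one hydrogen, C4 is a methylene end, and a double bond joins the two. Beside it stands a chain of three nitrogen atoms. N2 carries a methyl group and is double-bonded to N6; N6 carries a methyl group and a formal positive charge; N9, at the other end of the chain, carries a formal negative charge. The right-hand side of each reaction is a single molecule, a saturated five-membered ring of C5, N2, N6, N9 and C4, with no formal charges. Two bonds are new on this side: N2-C5 forms and N9-C4 forms. The double bond N2-N6 drops to a single bond, and the double bond C5-C4 drops to a single bond. The one group that is changed stands on N9. In the trifluoroacetyl member it is a trifluoroacetyl group, attached through its carbonyl carbon; in the ethyl member it is an ethyl group, attached through its methylene carbon. On the left-hand side this group sits on the negatively charged end of the chain, and on the right-hand side on the ring atom N9, bonded to C4 by the new bond. On both sides it therefore stands directly on an atom whose bonds change.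

Which member has the lower, that is the more negative, reaction energy is said only for differences above 1.0 kcal/mol; in the solvent model no structure is relaxed again: reactants and products stand as optimised in the gas phase; a reaction energy is, for both members, the difference between the separate, relaxed molecules of the two sides, left-hand side subtracted from right-hand side; neither the kind of energy nor the level changes: each number is an electronic reaction energy at B3LYP-D3(BJ)/def2-SVP.

The trifluoroacetyl member's reaction energy in the gas phase amounts to -43.7 kcal/mol, the ethyl member's to -28.3 kcal/mol; the two differ by 15.4 kcal/mol, with the trifluoroacetyl member the lower.

In a conductor-like polarizable continuum model of toluene, -39.7 kcal/mol is computed as the reaction energy of the trifluoroacetyl member, -26.0 kcal/mol as that of the ethyl member; the difference comes to 13.7 kcal/mol, and the lower value belongs to the trifluoroacetyl member.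

Run the ethyl member's reaction forwards and the trifluoroacetyl member's backwards, on paper: the energy of that exchange is the ethyl member's reaction energy less the trifluoroacetyl member's.

Putting the conductor-like model of toluene in place of the gas phase shifts the trifluoroacetyl member's reaction energy by +4.0 kcal/mol and the ethyl member's by +2.3 kcal/mol; the difference reads +15.4 kcal/mol in the gas phase and +13.7 kcal/mol in the conductor-like model of toluene and so changes by 1.7 kcal/mol.

For this class the count runs over 300 pairs, which draw on 222 reactions: 0.5 kcal/mol is the median size of a difference's change, 3.3 kcal/mol that of a reaction energy's shift; in eight pairs out of ten the change is 0.9 kcal/mol or less; 235 pairs can be ranked in the gas phase, and in the conductor-like model of toluene the ranking is unchanged in 218, reversed in none and lost, as too close, in 17; the pairs counted for the class include this pair.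

If a further pair from the class is to be judged, the difference in the gas phase is kept as the estimate in the conductor-like model of toluene, with 0.9 kcal/mol either way covering eight cases out of ten; in 218 of the 235 ranked pairs the lower member stays the same; for a single reaction energy the median shift is 3.3 kcal/mol: at least twice a difference's 0.5 kcal/mol; the accuracy of the continuum model is not what these counts test.

The rule, applied to this pair, misses by 1.7 kcal/mol, outside the 0.9 kcal/mol allowed; the trifluoroacetyl member stays the lower member, in the gas phase and in the conductor-like model of toluene.

How often such an estimate holds was counted on some computed cases of the class; for further cases it may hold less often.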